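For the step `[c:6]1([O-:2])c(CCC)cc(c2oc(c(c21)C)Cc1ccc(cc1)OC)F.[CH3:1][Br:5]>>O(C)c1ccc(cc1)Cc1oc2c(c1C)[c:6](c(cc2F)CCC)[O:2][CH3:1].[Br-:5]`, what is the barrier, and how long are O2-C1 and C1-Br5 at the saddle?

The forecaster could see the structures, the bonds that change and what was asked; it could see no number from the calculation. In kind, the step is an SN2 attack on an alkyl halide by an aryloxide. In the reactants O2 bears the negative charge and is bonded to C6, while C1 is bonded to Br5. O2-C1 forms and C1-Br5 breaks.

The forecaster pictured O2 attacking C1 from the side opposite Br5. The forecaster expected a weaker nucleophile than an alkoxide because the charge would spread into the ring and the fused furan. The forecaster reasoned that the fluorine and the ring oxygen would pull further on this charge. The forecaster reasoned that the step would release energy because bromide should be a much more stable anion than this aryl oxide. The forecaster judged that the transition state should be somewhat early. It expected this to be less marked than for a hard alkoxide because the stabilized oxide would need real bond formation. The forecaster expected C1-Br5 to be stretched and O2-C1 to be long at the transition state. The forecaster assumed that contacts between the methyl hydrogens and the oxide would bind the partners and that part of these contacts would be lost at the transition state. The forecaster concluded that this loss and the weakened nucleophile would decide the barrier.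

Behind the energies and geometries stands a neural network potential named OrbMol v2. Gas-phase electronic energy is meant, measured from the complex of the two partners, except where stated. The step comes out with a barrier that comes to 12.3 kcal/mol. The blind guess of 14.0 kcal/mol for the barrier lies 1.7 kcal/mol over the calculated value. The path was followed from one starting conformer.

Now the bonds at the transition state. GFN2-xTB gave the Wiberg bond orders and the charges. The calculation assigns a bond order of 0.31 for O2-C1 in the transition structure, a bond order of 0.58 for C1-Br5 and a bond order of 1.30 for C6-O2.

On the oxygen side the optimised structures give an O2-C1 distance of 1.44 Å at the path's end and O2-C1 at 2.06 Å at the transition state. The guess of 2.03 Å for O2-C1 is 0.03 Å shorter than the calculated value.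

Turning to bromine, the calculation finds C1-Br5 measuring 1.95 Å at the reactant end of the path and C1-Br5 at 2.34 Å at the saddle point. The forecast of 2.30 Å for C1-Br5 is 0.04 Å shorter than the calculated value. The potential aims to copy ωB97M-V with def2-TZVPD.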